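The forecaster's first thought on seeing the structures concerned how the two ends of one molecule should meet the two alkene carbons of the other. The reaction as drawn is `C=C[C:9]#[N+:3][O-:5].O=C/[CH:1]=[CH:7]/c1ccco1>>C=C[C:9]1=[N:3][O:5][C@@H:1](C=O)[C@@H:7]1c1ccco1`. The step drawn here, read from left to right, is a 1,3-dipolar cycloaddition of a nitrile oxide to an alkene. Partner A is `C=C[C:9]#[N+:3][O-:5]`, which bears N3, O5 and C9, and partner B is `O=C/[CH:1]=[CH:7]/c1ccco1`, which bears C1 and C7.

In partner A, a vinyl group stands on C9, C9 is triple-bonded to N3, and N3 carries O5; N3 bears the formal positive charge and O5 the formal negative one. In partner B, C1 bears the aldehyde group, C7 bears the furan ring, and a double bond joins C7 and C1. Two bonds form, C9-C7 and O5-C1. C7-C1 drops to a single bond, and C9-N3 drops to a double bond. The ring of the product runs through C9, N3, O5, C1 and C7, and the vinyl group, the aldehyde group and the furan ring all stay outside it as substituents.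

The forecaster judged C7 to be the more electrophilic alkene carbon, as the carbon beta to the aldehyde group. It also expected C7 to be the better site for partial radical or cationic character. The forecaster reasoned that the carbon-carbon interaction would dominate and that the oxygen terminus would lag. C9-C7 should therefore be the shorter forming bond at the transition state, and O5-C1 should be the longer one. The forecaster argued that the vinyl group on partner A and the furan ring on partner B would delocalize the reacting frontier orbitals and damp reactivity somewhat. The forecaster assumed that the loss of translational and rotational freedom in a bimolecular step would add an entropic penalty. It inferred the free-energy barrier by adding that penalty to its estimate of the electronic barrier. The forecaster pictured both forming bonds as still long relative to their final lengths at the transition state. It concluded that the reactant pi bonding would be largely retained there and that the transition state would be early.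

The calculation locates a saddle point with a single imaginary frequency of 419i cm-1, and the path runs in one stage. The forming bonds are the place to start. The optimised structure has a C9-C7 distance of 2.08 Å at the transition state, and the forecast of 2.15 Å for C9-C7 is 0.07 Å longer than the calculated value and counts as a hit. The oxygen terminus stands at an O5-C1 distance of 2.29 Å; the forecast of 2.45 Å for O5-C1 is 0.16 Å longer than the calculated value. In the product, the ring closes with a C9-C7 distance of 1.52 Å at the product end of the path and an O5-C1 distance of 1.44 Å.

How far have the bonds come at the saddle point? Bond orders are Wiberg bond orders in the IAO basis and charges are IAO charges, at B3LYP-D3(BJ)/def2-SVP. Of the forming bonds, the bond order of C9-C7 at the transition state, 0.37, is larger than that of O5-C1, 0.23. Among the bonds already present in the reactants, the saddle point shows C9-N3 with a bond order of 2.00 at the transition state, C7-C1 with a bond order of 1.44 and N3-O5 with a bond order of 1.41. C9-C7 has made 38% of its change in bond order, and O5-C1 has made 24% of its change in bond order. On average the two forming bonds stand at 31% of their change in bond order. The pair of forming bonds has a synchronicity of 0.78 at the transition state. The motion across the saddle point divides up as follows: C9-C7 makes up 68% of the stretching of the two forming bonds in the imaginary mode, and O5-C1 makes up 32% of the stretching of the two forming bonds in the imaginary mode. Along the path C9-C7 changes before O5-C1. Now the place of the saddle point on the path. The blind forecast that the transition state would be early holds: the saddle point is early.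

Energies remain. The level is ωB97M-V/def2-TZVP//B3LYP-D3(BJ)/def2-SVP in the gas phase and the energies are given in free energy (harmonic, 1 M), unless something else is named; a barrier is counted from the separated molecules. Across the whole step, the calculation arrives at a reaction energy in free energy (harmonic, 1 M) between the separate, relaxed molecules of the two sides at ωB97M-V/def2-TZVP//B3LYP-D3(BJ)/def2-SVP in the gas phase that comes to -27.7 kcal/mol. Continuum media come next. Going from the gas phase to the SMD (solvation model based on density) continuum model of toluene at B3LYP-D3(BJ)/def2-SVP, in electronic energy, raises the barrier, counted from the separated molecules, by 2.6 kcal/mol. Going from the gas phase to the SMD (solvation model based on density) continuum model of acetonitrile at B3LYP-D3(BJ)/def2-SVP, in electronic energy, raises the barrier, counted from the separated molecules, by 3.1 kcal/mol. The height of the barrier in the gas phase is the remaining question. On the geometries optimised at B3LYP-D3(BJ)/def2-SVP, the saddle point's and those of the minima on both sides, the barrier in free energy (harmonic, 1 M) above the separated molecules in the gas phase comes to 21.8 kcal/mol at B3LYP-D3(BJ)/def2-SVP, 25.3 kcal/mol at M06-2X/6-31G(d), 30.4 kcal/mol at M06-2X/def2-TZVP, 21.7 kcal/mol at PBE0-D3(BJ)/def2-SVP and 26.1 kcal/mol at ωB97M-V/def2-TZVP. The blind forecast of 25.0 kcal/mol for the barrier in free energy (harmonic, 1 M) above the separated molecules at ωB97M-V/def2-TZVP//B3LYP-D3(BJ)/def2-SVP in the gas phase lies 1.1 kcal/mol under the calculated value and counts as a hit.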